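`[O:9]=[CH2:8].C=C(C)[C:5](O)([OH:7])[CH3:6]`

Which of the bonds C8-C6, O9-H7, C6-C5 and H7-O7 have to be made, and which broken? Read them off the reaction: `[O:9]=[CH2:8].C=C(C)[C:5](O)([OH:7])[CH3:6]>>C=C(C)[C:5](O)=[O:7].[OH:9][CH2:8][CH3:6]`. A carbon-carbon bond forms, a hydrogen-oxygen bond forms, a carbon-carbon bond breaks, a hydrogen-oxygen bond breaks, a carbon-oxygen single bond becomes a double bond and a carbon-oxygen double bond becomes a single bond: this step and the other members of its class, steps that start from two molecules, taken from a public data set and computed anew, share this pattern of bonds. In the steps of one class the same bonds change and the same ones share an atom; the members have at most 10 non-hydrogen atoms.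

What do you start from? One partner, `[CH2:8]=[O:9]`, is formaldehyde: C8 carries two hydrogens and a double bond to O9. The other, `C=C(C)[C:5]([CH3:6])(O)[OH:7]`, has two hydroxy groups on the same carbon, C5, and one of them is O7 with its hydrogen H7. C5 also carries the methyl carbon C6 and an isopropenyl group.

Where does each reacting atom find a new partner? C8-C6 forms and C6-C5 breaks, which puts the methyl carbon on C8 in place of C5. O9-H7 forms and H7-O7 breaks, which puts H7 on O9 in place of O7. C5-O7 rises to a double bond, and C8-O9 drops to a single bond. At the saddle point the reacting atoms C6, C5, O7, H7, O9 and C8 form a ring of six atoms.

And what do you end with? The products are `C=C(C)[C:5](=[O:7])O`, methacrylic acid, in which C5 is now the carbon of a carboxylic acid group, and `[CH3:6][CH2:8][OH:9]`, ethanol, in which C8 bears the methyl carbon and O9 is a hydroxy oxygen.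

In this class two molecules meet at the saddle point; level, geometries and harmonic frequencies: B3LYP-D3(BJ)/def2-SVP; ideal gases, 298.15 K, 1 atm each; barriers count from the separated molecules. Zero-point energy, thermal enthalpy and entropy all change on the way up; the first two changes, and minus the temperature times the third, make the electronic barrier a free energy of activation. The electronic barrier of this step, 48.4 kcal/mol, becomes 59.2 kcal/mol in free energy: the correction amounts to +10.8 kcal/mol. The entropy term alone comes to +11.9 kcal/mol: at the saddle point two molecules move as one unit, and free motion has turned into vibration. +10.8 kcal/mol is the median correction over 109 of the class's steps, and +9.4 kcal/mol to +12.7 kcal/mol holds four in five of them; the step told here lies inside that range. The rule to carry over: electronic barrier plus 10.8 kcal/mol gives the barrier in free energy, within 1.9 kcal/mol for at least four in five counted steps. Here: 59.2 kcal/mol by the sum, 59.2 kcal/mol by the calculation: 0.0 kcal/mol apart, inside the margin. With the geometries unchanged, a better level, ωB97M-V/def2-TZVP, gives this step an electronic barrier of 60.6 kcal/mol.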